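A: Start with the groups beside the metal in this step. `C[C:6](Cn1nc(-c2cccnc2)c2ccccc2c1=O)=[O:4].[IrH+:5]<-1<-2<-3<-4<-5([O:7]CC[NH:3]5C)<-[c]5(C)[c-]4(C)[c]3([c]2([c]51C)C)C>>C[C@H:6](Cn1nc(-c2cccnc2)c2ccccc2c1=O)[OH:4].[Ir+:5]<-1<-2<-3<-45([O:7]CC[N:3]5C)<-[c]5(C)[c]4([c-]1(C)[c]3(C)[c]52C)C`

B: At the start Ir5 bears pentamethylcyclopentadienyl and an amino alkoxide. An ethylene bridge joins O7 to N3, N3 also carries a methyl group and H3, and H5 sits on Ir5.

A: And the partner?

B: A ketone, O4-C6, with a methyl group on C6 and a methylene leading to a ring nitrogen of a phthalazinone that bears a pyridine ring.

A: Which method was used?

B: Both energies and geometries were produced by a neural network potential named OrbMol v2.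

A: What goes on between the partners?

B: What happens here is the reduction of a carbonyl group by an iridium hydride and the amine bound beside it.

A: Which bonds change?

B: By the drawing, C6-H5 and O4-H3 form, and Ir5-H5 and N3-H3 break. The two drawn molecules form a single complex at the start and at the end. The whole is neutral, as the charges drawn on the metal and on its ring cancel.

A: And the forecast?

B: The forecaster saw the structures, the type of step, the method and a remark on the start, and no number. The forecaster read the metal as electron-rich, with the methylated ring and the anionic alkoxide arm pushing density onto it and making H5 strongly hydridic, while coordination made H3 acidic. It took this pair to deliver both hydrogens in a single outer-sphere step, with no contact between carbonyl and metal. The forecaster judged the ketone fairly electrophilic, as C6 lay next to a methylene on the electron-withdrawing ring nitrogen, and it expected an early saddle point. O4 was taken to hold H3 by a hydrogen bond already at the start, with the hydride leading and the proton lagging. The forecaster weighed charge poorly stabilised in the gas phase against help from the alkoxide donor and expected a modest barrier. The metal amide product gained from nitrogen donation, yet the lost metal-hydride and nitrogen-hydrogen bonds seemed to outweigh the reduced ketone, and the step was called uphill. At the saddle point the forecaster pictured Ir5-H5 stretched only somewhat and H5 still far from C6.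

A: And the calculation?

B: The hydride still bridges metal and carbon at the saddle point, nearer to carbon, while the proton is on the move. Ir5-H5 is 1.60 Å in the reactant form and 1.92 Å in the transition state. For Ir5-H5 in the transition structure the forecast stood at 1.71 Å, 0.21 Å too short. C6-H5 moves from 1.26 Å in the transition state to 1.10 Å in the product form. The guess for C6-H5 at the transition state, 1.58 Å, turned out 0.32 Å too long. In the reactant form N3-H3 is 1.02 Å, at the transition state 1.11 Å. The saddle-point length of O4-H3 is left out, as the method fixes it less well. O4-H3 is 0.98 Å in the product form. In the reactant form O4-C6 is 1.21 Å, at the saddle point 1.31 Å, in the product form 1.41 Å. Ir5-N3 goes from 2.16 Å through 2.12 Å in the transition structure to 1.96 Å. Ir5-O7 passes from 2.08 Å through 2.02 Å at the saddle point to 1.97 Å. The angle Ir5-H5-C6 measures 149° at the saddle point.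

A: And the energies?

B: OrbMol v2 aims to copy ωB97M-V/def2-TZVPD, and a small network taught at that level on similar steps corrected the electronic energies. The electronic energies hold no zero-point energy, while a hydrogen moves in this step. Counting starts at the starting form, in gas-phase electronic energy. The step passes through a saddle point 18.5 kcal/mol above the start. The barrier is counted from one arrangement and conformer of the partners, and a lower one may exist. The guess for the barrier, 9.0 kcal/mol, lay 9.5 kcal/mol too low. The climb comes to 19.8 kcal/mol for the reverse step. The second minimum sits 1.3 kcal/mol below the first. On the end minus the start the forecaster gave 4.0 kcal/mol, which is 5.3 kcal/mol too high.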